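In `Cl[C:5]([CH:3]=[CH2:4])=[CH2:6].N#Cc1cccc([CH:2]=[O:7])c1>>N#Cc1cccc([C@H:2]2[CH2:4][CH:3]=[C:5](Cl)[CH2:6][O:7]2)c1`, the ring of reacting atoms in which the bonds change has six members at the saddle point, and the transition state is exo. Going round that ring, the atoms are C4, C3, C5, C6, O7 and C2. As drawn, from left to right, this step is a hetero-Diels-Alder reaction of a diene with a heterodienophile. In `[CH2:4]=[CH:3][C:5](=[CH2:6])Cl`, C4 and C6 are the two methylene ends, C3 carries one hydrogen and C5 carries the chlorine. In `N#Cc1cccc([CH:2]=[O:7])c1`, C2 and O7 are the carbon and the oxygen of the aldehyde group, which stands on a benzene ring that also bears the cyano group. Two bonds form: C4-C2 and C6-O7. C2-O7 drops to a single bond, as do C4-C3 and C5-C6, while C3-C5 rises to a double bond. The product `N#Cc1cccc([C@H:2]2[CH2:4][CH:3]=[C:5](Cl)[CH2:6][O:7]2)c1` is a six-membered ring with one oxygen, and the chlorine stays on C5.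

The saddle point and the minima on both sides were optimised at B3LYP-D3(BJ)/def2-SVP in the gas phase. How high is the barrier to this ring closure, and what energy separates the two sides? How far do these numbers differ from one level to another on these same geometries?

What follows is electronic energy at B3LYP-D3(BJ)/def2-SVP in the gas phase, with each barrier counted from the separated molecules, wherever nothing else is named. For the ring closure, the calculation finds a 22.5 kcal/mol barrier in electronic energy above the separated molecules at B3LYP-D3(BJ)/def2-SVP in the gas phase. Between the two sides of the step stands a reaction energy of -24.3 kcal/mol in electronic energy between the separate, relaxed molecules of the two sides at B3LYP-D3(BJ)/def2-SVP in the gas phase.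

A further calculation yields a 25.3 kcal/mol barrier in electronic energy above the separated molecules at B3LYP-D3(BJ)/def2-TZVP//B3LYP-D3(BJ)/def2-SVP in the gas phase. For the two sides it has a reaction energy of -18.2 kcal/mol in electronic energy between the separate, relaxed molecules of the two sides at B3LYP-D3(BJ)/def2-TZVP//B3LYP-D3(BJ)/def2-SVP in the gas phase. With B3LYP-D3(BJ)/def2-SVP as the reference, B3LYP-D3(BJ)/def2-TZVP//B3LYP-D3(BJ)/def2-SVP gives a barrier, counted from the separated molecules, that is 2.8 kcal/mol higher, in electronic energy in the gas phase.

The ring closure now has a 20.5 kcal/mol barrier in electronic energy above the separated molecules at PBE0-D3(BJ)/def2-SVP//B3LYP-D3(BJ)/def2-SVP in the gas phase. For the two sides there stands a reaction energy of -33.3 kcal/mol in electronic energy between the separate, relaxed molecules of the two sides at PBE0-D3(BJ)/def2-SVP//B3LYP-D3(BJ)/def2-SVP in the gas phase. With B3LYP-D3(BJ)/def2-SVP as the reference, PBE0-D3(BJ)/def2-SVP//B3LYP-D3(BJ)/def2-SVP gives a barrier, counted from the separated molecules, that is 2.0 kcal/mol lower, in electronic energy in the gas phase. Outside that comparison, ωB97M-V/def2-TZVP, which benchmarks usually find more accurate, gives this step a barrier of 27.7 kcal/mol and a reaction energy of -26.1 kcal/mol on the same geometries.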